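`C/[N:8]=[N+:1](\C)[N-:9]C(=O)CC#N.C[C:2]#[CH:5]>>C[N:8]1[N:1](C)[N:9](C(=O)CC#N)[C:2](C)=[CH:5]1`

`C/[N:8]=[N+:1](\C)[N-:9]C(=O)CC#N.FC(F)[C:2]#[CH:5]>>C[N:8]1[N:1](C)[N:9](C(=O)CC#N)[C:2](C(F)F)=[CH:5]1`

Read from left to right, both reactions drawn here are of one class: each is a 1,3-dipolar cycloaddition of an azimine to an alkyne.

One position separates the two drawings: the methyl member has a methyl group on C2 of the alkyne, and the difluoromethyl member has a difluoromethyl group there, with two fluorine atoms in place of two of the three hydrogens. The rest of the two drawings is the same. The azimine is a chain of three nitrogen atoms, N8, N1 and N9. N8 carries a methyl group and is double-bonded to N1; N1 carries a methyl group and the formal positive charge; N9 carries the formal negative charge and a cyanoacetyl group, attached through its carbonyl carbon. The alkyne is terminal: C5 bears a hydrogen, C2 bears the varied group, and a triple bond joins the two. In both reactions two bonds form, N8-C5 and N9-C2, and no bond breaks as drawn. N8-N1 drops to a single bond, and C5-C2, a triple bond in the alkyne, is a double bond in the product. The varied group sits directly on C2, an atom that takes a new bond, and in the product it stands next to N9. Each product is a neutral five-membered ring of three nitrogen atoms and two carbon atoms, in which C5 keeps its hydrogen and each nitrogen keeps its substituent.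

All barriers here are electronic energies in the gas phase; which barrier is the lower is said only for gaps over 1.0 kcal/mol; the zero of both barriers is the separated molecules; the geometries come from B3LYP-D3(BJ)/def2-SVP for both levels.

The barriers at M06-2X/def2-TZVP are 13.0 kcal/mol for the methyl member and 8.6 kcal/mol for the difluoromethyl member: the two lie 4.4 kcal/mol apart, and the difluoromethyl member has the lower barrier.

At ωB97M-V/def2-TZVP the barrier is 12.1 kcal/mol for the methyl member and 7.8 kcal/mol for the difluoromethyl member; between the two lies a gap of 4.3 kcal/mol, the difluoromethyl member being the lower.

The barriers move by -0.9 kcal/mol for the methyl member and by -0.8 kcal/mol for the difluoromethyl member between M06-2X/def2-TZVP and ωB97M-V/def2-TZVP; the gap, the difluoromethyl member's barrier less the methyl member's, goes from -4.4 kcal/mol to -4.3 kcal/mol: a move of 0.1 kcal/mol.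

Among 570 counted pairs that 377 reactions of the class form, the median size of a barrier's move is 1.0 kcal/mol, that of a gap's move 0.4 kcal/mol; 0.8 kcal/mol or less is the move of eight gaps in ten; where the gap is called at M06-2X/def2-TZVP, in 402 pairs, the order holds at ωB97M-V/def2-TZVP in 358, turns in none and is too close to call in 44; the count takes in this pair too.

For a further pair of this class, the gap at M06-2X/def2-TZVP carries over to ωB97M-V/def2-TZVP as it is, within 0.8 kcal/mol in eight cases of ten; against a gap's 0.4 kcal/mol, a barrier's own median move is 1.0 kcal/mol: twice as much or more; the 0.8 kcal/mol comes from the spread of the gaps' moves and says nothing of the error of either level.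

With 0.1 kcal/mol, the move of this pair's gap lies within the allowance of 0.8 kcal/mol; the difluoromethyl member has the lower barrier at M06-2X/def2-TZVP and at ωB97M-V/def2-TZVP alike: the order holds.

How often such an estimate holds was counted on some computed cases of the class; for further cases it may hold less often.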